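`O[CH:2]=[O:3].C[C:4](C)=[C:8](C)C`

Two methyl groups sit on C4 and two on C8, the carbons joined by the double bond of the alkene. A hydroxyl group and one hydrogen sit on C2, the carbon double-bonded to O3 in the acid. No other groups stand next to the reacting atoms. The reaction as drawn is `O[CH:2]=[O:3].C[C:4](C)=[C:8](C)C>>C[C:4]1(C)[CH:2](O)[O:3][C:8]1(C)C`.

Which bonds must change? C4-C2 forms and C8-O3 forms, so C4, C2, O3 and C8 close a ring of four atoms. C8-C4 drops to a single bond, and C2-O3 drops to a single bond. In the drawn product C2 carries O3, the hydroxyl group, one hydrogen and C4. C8 carries O3, C4 and two methyl groups, and C4 carries C2, C8 and two methyl groups.

What would one expect from these structures alone? The forecaster reasoned that both C4 and C8 should be able to carry a cationic centre. The forecaster reasoned that C2 would be the electrophilic partner, and that the hydroxyl group on it would blunt this somewhat. The forecaster judged O3 a poor electrophile and a modest nucleophile toward a neutral alkene. The alkene carbon C4 should therefore attack C2. Positive character should then build up on C8 and negative character on O3. The two methyl groups on C8 should stabilize that positive character. An internal contact from the hydroxyl group should help to hold the negative character on O3. O3 should then swing onto C8 to close the ring. The forecaster concluded that C4-C2 would change before C8-O3. It concluded that the path would cross one barrier in two stages.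

The forecaster reasoned that the barrier would have to pay for charge separation and for the loss of both pi bonds. The second new bond should give back only a part of that at the crossing. The forecaster judged the overall energy change to be small, and it expected the crossing to sit in the central region of the path.

What does the calculation say about this path? Energies are given in electronic energy at B3LYP-D3(BJ)/def2-SVP in the gas phase, unless something else is named, and a barrier is counted from the complex of the two partners. By bond order is meant the Wiberg bond order in the IAO basis.

How far does C4 stand from C2 near the start of the stretch, and C8 from O3? At 3% of the stretch of the path in which the bonds change the electronic energy at B3LYP-D3(BJ)/def2-SVP in the gas phase is 23.9 kcal/mol above the complex of the two partners, with C4-C2 at 2.27 Å (bond order 0.09), C8-O3 at 2.46 Å (0.03).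

The crest of the path comes next. Where does it lie? The transition state lies at 47% of the stretch of the path in which the bonds change. The blind forecast that the transition state would be central holds: judged by how far the bond changes have come, the transition state is central.

How high is that crest? The calculation finds a barrier in electronic energy above the complex of the two partners at B3LYP-D3(BJ)/def2-SVP in the gas phase that comes to 53.8 kcal/mol. Beside it stands a barrier in electronic energy above the complex of the two partners at ωB97M-V/def2-TZVP//B3LYP-D3(BJ)/def2-SVP in the gas phase that comes to 52.2 kcal/mol. On the height, the blind forecast of 40.0 kcal/mol for the barrier in electronic energy above the complex of the two partners at B3LYP-D3(BJ)/def2-SVP in the gas phase lies 13.8 kcal/mol under the calculated value.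

Do the two new bonds change together or one after the other? Each bond can be placed by its own mark on the stretch. C4-C2 is half changed at 42% of the stretch of the path in which the bonds change, and C8-O3 is half changed at 59% of that stretch. The blind forecast that C4-C2 would change before C8-O3 along the path has the numbers leaning in its favour: they put C4-C2 ahead, though not by enough on every measure for a firm call.

The shape of the path is the next matter. The forecast that the path would run in two stages does not hold: the path has a single stage.

What do the two new contacts look like just beyond the crest? At 49% of the stretch of the path in which the bonds change the electronic energy at B3LYP-D3(BJ)/def2-SVP in the gas phase is 53.7 kcal/mol above the complex of the two partners, with C4-C2 at 1.79 Å (bond order 0.60), C8-O3 at 2.15 Å (0.29). The point at 49% of that stretch is not the path's end: its energy stands 44.6 kcal/mol above the minimum at the product end of the path. The step has a reaction energy of 9.1 kcal/mol in electronic energy between the minima at the two ends of the path at B3LYP-D3(BJ)/def2-SVP in the gas phase.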